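`Cl[C:2]1=[CH:3][CH:8]=[CH:9]C1.COC(=O)[C:5](Cl)=[CH2:1]`

C2-C5 and C9-C1 are the two bonds to be made in `Cl[C:2]1=[CH:3][CH:8]=[CH:9]C1.COC(=O)[C:5](Cl)=[CH2:1]>>COC(=O)[C@:5]1(Cl)[C@:2]2(Cl)C[C@@H:9]([CH:8]=[CH:3]2)[CH2:1]1`, and no bond is broken outright; four further bonds change their order. The step drawn here, read from left to right, is a Diels-Alder reaction. The diene is `Cl[C:2]1=[CH:3][CH:8]=[CH:9]C1`, a chlorocyclopentadiene. Its ring of five carbons consists of C2, C3, C8, C9 and one unlabelled methylene carbon that links C9 back to C2. C2-C3 and C8-C9 are its two double bonds, and C3-C8 is the single bond between them. C2 bears a chlorine atom, while C3, C8 and C9 bear one hydrogen each. The dienophile is `COC(=O)[C:5](Cl)=[CH2:1]`, the methyl ester of a chloroacrylic acid. Its double bond is C5-C1: C5 bears a chlorine atom and the methyl ester group, and C1 is a methylene end. C2-C5 joins two carbons that each carry chlorine, whereas C9-C1 joins a carbon bearing one hydrogen to the methylene end. C2-C3 drops to a single bond, C8-C9 drops to a single bond, C5-C1 drops to a single bond, and C3-C8 rises to a double bond. At the saddle point the reacting atoms C2, C3, C8, C9, C1 and C5 form a ring of six atoms; the transition state is exo, with the diene s-cis. The product, `COC(=O)[C@:5]1(Cl)[C@:2]2(Cl)C[C@@H:9]([CH:8]=[CH:3]2)[CH2:1]1`, has a new ring through C2, C3, C8, C9, C1 and C5, spanned by the old methylene carbon between C2 and C9. C2 and C5 keep their chlorine atoms, C5 keeps its ester group, and C3 and C8 hold the one remaining carbon-carbon double bond. Both barriers are electronic energies in the gas phase, counted from the separated molecules, on geometries from B3LYP-D3(BJ)/def2-SVP. This step's barrier is 11.3 kcal/mol at M06-2X/def2-TZVP and 11.9 kcal/mol at ωB97M-V/def2-TZVP: it moves by +0.6 kcal/mol. For that change the class's median is +0.7 kcal/mol over 3,831 steps computed alike; eight of ten lie between -0.2 kcal/mol and +1.2 kcal/mol; this step lies inside that span. The barrier at M06-2X/def2-TZVP with the class's median added came within 0.9 kcal/mol of the barrier at ωB97M-V/def2-TZVP in eight of ten or more of these steps: allow for as much on a next step of the class. Held against this step: the sum, 12.0 kcal/mol, lies 0.1 kcal/mol from the barrier at ωB97M-V/def2-TZVP, 11.9 kcal/mol: inside the allowance.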